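Start with what the forecaster could see: the structures, the bonds that change, the level, the medium and what was asked. It saw no number of the calculation, neither an energy nor a length.

The reaction as drawn:

`C[N:4]=[C:6]=[N:9]C.Fc1c(F)c(F)c([C:5](=[O:8])[OH:3])c(F)c1F>>C[NH:4]/[C:6](=[N:9]/C)[O:8][C:5](c1c(F)c(F)c(F)c(F)c1F)=[O:3]`

As drawn, from left to right, this step is an addition of a carboxylic acid to a carbodiimide over a ring of six, giving the O-acylisourea.

Partner A is `C[N:4]=[C:6]=[N:9]C`, which bears N4, C6 and N9, and partner B is `[O:8]=[C:5]([OH:3])c1c(F)c(F)c(F)c(F)c1F`, which bears O3, C5, H3 and O8.

Reading the drawing: C6 is the central carbon of partner A, flanked by N4 and N9, and each of these nitrogens bears a methyl group. In partner B, C5 carries O8, O3 and a benzene ring with five fluorines, and H3 sits on O3. Two bonds form, N4-H3 and C6-O8, and one breaks, O3-H3. In the drawn product C5-O3 rises to a double bond, while O8-C5 and N4-C6 each drop to a single bond.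

The forecaster reasoned that O8 would attack C6 while H3 passed from O3 to N4. It reasoned that the atoms O8, C5, O3, H3, N4 and C6 would close a cyclic arrangement, with bond formation and proton transfer happening together. The forecaster judged that the cumulated system would make C6 electrophilic. The fluorinated ring was thought to make the acid proton very mobile and to lower the barrier. The small methyl groups should leave C6 open and should help N4 accept H3. The forecaster argued that the cyclic arrangement would avoid charge separation and would keep the barrier above the separated molecules in check. At the saddle point the forecaster expected the carbon-oxygen bond to be still long, with the proton roughly midway and already leaning toward nitrogen. The forecaster judged that the bond orders would sit between those of reactant and product, and that the transition state would be central.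

Now the calculation. What follows is electronic energy at ωB97M-V/def2-TZVP on geometries from B3LYP-D3(BJ)/def2-SVP in the gas phase wherever nothing else is named, with each barrier counted from the separated molecules.

How high is the climb? It comes out as a barrier of 2.0 kcal/mol in electronic energy above the separated molecules at ωB97M-V/def2-TZVP//B3LYP-D3(BJ)/def2-SVP in the gas phase. The blind forecast of 17.0 kcal/mol for the barrier in electronic energy above the separated molecules at ωB97M-V/def2-TZVP//B3LYP-D3(BJ)/def2-SVP in the gas phase was 15.0 kcal/mol too high.

And between the two ends of the step? Here the computed figure is a reaction energy of -18.8 kcal/mol in electronic energy between the separate, relaxed molecules of the two sides at ωB97M-V/def2-TZVP//B3LYP-D3(BJ)/def2-SVP in the gas phase.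

Next the geometry, taking the proton on its way to nitrogen. The optimised structures show an N4-H3 distance of 1.02 Å at the product end of the path beside an N4-H3 distance of 1.11 Å at the transition state. The forecast of 1.30 Å for N4-H3 was 0.19 Å too long.

The bond that breaks goes with it, so that one comes next. For O3-H3 the path has an O3-H3 distance of 1.01 Å at the reactant end of the path and an O3-H3 distance of 1.44 Å at the transition state.

Then the carbon-oxygen contact. For C6-O8 the path has a C6-O8 distance of 1.42 Å at the product end of the path beside a C6-O8 distance of 2.15 Å at the transition state. The forecast of 1.85 Å for C6-O8 was 0.30 Å too short.

What about the electrons? On the frontier orbitals, the gap from the HOMO of partner A to the LUMO of partner B at B3LYP-D3(BJ)/def2-SVP, 4.7 eV, is smaller than the gap from the HOMO of partner B to the LUMO of partner A at B3LYP-D3(BJ)/def2-SVP, 8.3 eV. The charges are IAO charges and the bond orders are of Wiberg's kind, in the IAO basis, at B3LYP-D3(BJ)/def2-SVP. Across the pair, partner A has given up 0.31 e of charge at the transition state, and partner B has taken up 0.31 e of charge at the transition state. At the atom under attack the calculation has C6 with a charge of 0.34 e at the reactant end of the path and C6 with a charge of 0.41 e at the transition state.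

What does it cost to bring the two molecules into this shape? In the distorted pair, the electronic distortion energy of partner B at B3LYP-D3(BJ)/def2-SVP in the gas phase, 53.3 kcal/mol, is larger than that of partner A, 13.8 kcal/mol. Against that stands an electronic interaction energy of -70.0 kcal/mol between the two distorted partners at the transition state at B3LYP-D3(BJ)/def2-SVP in the gas phase.

Now the course of the path. The path runs in two stages through a single transition state, with no minimum between them. Along the path O3-H3 and N4-H3 change together, and along the path O3-H3 changes before C6-O8.

How far has each bond come at the saddle point? The optimised structure carries an N4-H3 bond order of 0.62 at the transition state, an O3-H3 bond order of 0.24 and a C6-O8 bond order of 0.19. Put as progress, N4-H3 has made 67% of its change in bond order, and O3-H3 has made 69% of its change in bond order. For the carbon-oxygen bond, C6-O8 has made 21% of its change in bond order. Over all three, the three forming and breaking bonds have made 52% of their change in bond order on average, alongside a synchronicity of 0.70 at the transition state. The blind forecast that the transition state would be central holds: this is a central transition state.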